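`CC(C)[N:8]=[N+:2]=[N-:7].FC(F)(F)C[C:4]#[CH:5]`

The bonds to make are N8-C4 and N7-C5, in `CC(C)[N:8]=[N+:2]=[N-:7].FC(F)(F)C[C:4]#[CH:5]>>CC(C)[n:8]1[n:2][n:7][cH:5][c:4]1CC(F)(F)F`. N8 carries the isopropyl group and N7 is the end nitrogen of the azide chain, with N2 between them. C5 is the alkyne carbon that holds the hydrogen, and C4 carries the methylene group leading to the trifluoromethyl group. The drawing shows two new bonds and none broken outright. C4-C5 is drawn as a triple bond on the left and as a ring bond on the right, and N2-N7 belongs to the azide chain on the left and to the ring on the right. The new ring has five atoms: N8, N2, N7, C5 and C4.

The step drawn here, read from left to right, is a 1,3-dipolar cycloaddition of an azide to an alkyne.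

When I read a barrier, I look for the level written beside it. How high is the barrier to closing this ring? And how far does that number differ from level to level?

The saddle point and the minima on both sides were optimised at B3LYP-D3(BJ)/def2-SVP, and the other two levels are single points on those structures. Unless something else is named, barriers are counted from the separated molecules and given in electronic energy, in the gas phase, at B3LYP-D3(BJ)/def2-SVP. The geometry's own level gives a barrier that comes to 13.3 kcal/mol in electronic energy above the separated molecules at B3LYP-D3(BJ)/def2-SVP in the gas phase. For the whole trip from starting materials to ring product, the calculation arrives at a reaction energy that comes to -76.7 kcal/mol in electronic energy between the separate, relaxed molecules of the two sides at B3LYP-D3(BJ)/def2-SVP in the gas phase.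

Now the second level. Here the step has a barrier that comes to 18.7 kcal/mol in electronic energy above the separated molecules at B3LYP/6-31G(d)//B3LYP-D3(BJ)/def2-SVP in the gas phase. Set against B3LYP-D3(BJ)/def2-SVP, B3LYP/6-31G(d)//B3LYP-D3(BJ)/def2-SVP raises the barrier, counted from the separated molecules, by 5.4 kcal/mol; both barriers are in electronic energy in the gas phase. The whole trip now comes out as a reaction energy that comes to -70.8 kcal/mol in electronic energy between the separate, relaxed molecules of the two sides at B3LYP/6-31G(d)//B3LYP-D3(BJ)/def2-SVP in the gas phase.

One level remains. The whole trip here comes out as a reaction energy that comes to -75.2 kcal/mol in electronic energy between the separate, relaxed molecules of the two sides at M06-2X/6-311+G(d,p)//B3LYP-D3(BJ)/def2-SVP in the gas phase. For the ring closure itself, this single point gives a barrier that comes to 18.8 kcal/mol in electronic energy above the separated molecules at M06-2X/6-311+G(d,p)//B3LYP-D3(BJ)/def2-SVP in the gas phase. Set against B3LYP-D3(BJ)/def2-SVP, M06-2X/6-311+G(d,p)//B3LYP-D3(BJ)/def2-SVP raises the barrier, counted from the separated molecules, by 5.5 kcal/mol; both barriers are in electronic energy in the gas phase.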